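`O=[C:5]1[C@@H:8]2C[C@@H](C3CC3)[C@@H:1]([CH:2]=[CH:6]2)[O:4]1`

Let us start at the board with what the drawing gives us. C5 is a carbonyl carbon, bonded to C8 on one side and to the ring oxygen O4 on the other. O4 sits on C1. C2 is joined to C1, C6 is joined to C8, and a double bond links C2 and C6. On the other side of the ring, C1 has a neighbour that bears the cyclopropyl group, and a methylene links that carbon to C8. The step we want to think through is `O=[C:5]1[C@@H:8]2C[C@@H](C3CC3)[C@@H:1]([CH:2]=[CH:6]2)[O:4]1>>O=[C:5]=[O:4].C1CC1[C@@H]1C[CH:8]=[CH:6][CH:2]=[CH:1]1`.

As drawn, from left to right, this step is a retro-Diels-Alder loss of carbon dioxide from the bicyclic adduct of a 2-pyrone and an alkene.

Two bonds break: C8-C5 and C1-O4. Reading the two sides of the drawing, C8-C6 rises to a double bond, C2-C1 rises to a double bond, C6-C2 drops to a single bond, and O4-C5 rises to a double bond.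

What should we make of this from the structures alone? The forecaster reasoned that such a loss should pass through one cyclic transition state with no intermediate, so the path should have one stage. The forecaster expected C8-C5 to stretch ahead of C1-O4. It reasoned that the two oxygens of the departing fragment should ease that cleavage and that the alkene next to C8 should take up radical character. It thought the stronger, more polar C1-O4 bond would lag. The forecaster reasoned that the bridge would need to move away and the ring would need to flatten before the diene could form, so the saddle point should sit late on the path. The forecaster judged that the great stability of carbon dioxide would keep the cost of the barrier down.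

Now we need two conventions on the board. Unless something else is named, an energy here is an electronic energy at B3LYP-D3(BJ)/def2-SVP in the gas phase and a barrier is counted from the minimum at the reactant end of the path. By bond order is meant the Wiberg bond order in the IAO basis.

We keep our eyes on C8-C5 and C1-O4. In the calculation, once 4% of the stretch of the path in which the bonds change lies behind, the electronic energy at B3LYP-D3(BJ)/def2-SVP in the gas phase has come to 9.8 kcal/mol above the minimum at the reactant end of the path; C8-C5 measures 1.53 Å (bond order 0.92), C1-O4 measures 1.65 Å (0.80).

Where does the transition state lie? The transition state lies at 52% of the stretch of the path in which the bonds change. Read by bond order, the blind forecast that the transition state would be late does not hold: the two breaking bonds have made 54% of their change in bond order at the transition state, on average: by that measure (under 40% early, over 60% late) it is central; where it lies on the way, in per cent of the stretch, is another measure.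

And do C8-C5 and C1-O4 change together or one after the other? The blind forecast that C8-C5 would change before C1-O4 along the path does not hold: along the path C1-O4 changes before C8-C5. Bond by bond, C1-O4 reaches half of its change at 38% of the stretch of the path in which the bonds change, while C8-C5 reaches half of its change at 60% of that stretch.

How many stages does the path have? The blind forecast that the path would run in one stage holds: the path has a single stage.

How high is the pass? The calculation gives a barrier of 38.7 kcal/mol above the minimum at the reactant end of the path, in electronic energy at ωB97M-V/def2-TZVP//B3LYP-D3(BJ)/def2-SVP in the gas phase. Next to it stands a barrier of 31.7 kcal/mol above the minimum at the reactant end of the path, in electronic energy at B3LYP-D3(BJ)/def2-SVP in the gas phase. The blind forecast of 31.0 kcal/mol for the barrier in electronic energy above the minimum at the reactant end of the path at B3LYP-D3(BJ)/def2-SVP in the gas phase was 0.7 kcal/mol too low, which counts as a hit.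

We look once more at C8-C5 and C1-O4. On the computed path, once 96% of the stretch of the path in which the bonds change lies behind, the electronic energy at B3LYP-D3(BJ)/def2-SVP in the gas phase has come to 13.2 kcal/mol above the minimum at the reactant end of the path; C8-C5 measures 2.34 Å (bond order 0.10), C1-O4 measures 2.49 Å (0.02).

From the point at 96% of that stretch the energy has 20.1 kcal/mol yet to fall to the minimum at the product end of the path. We end with a reaction energy of -6.9 kcal/mol between the minima at the two ends of the path, in electronic energy at B3LYP-D3(BJ)/def2-SVP in the gas phase.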